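The forecaster saw the two drawn structures, the bonds that change, and the level and medium of the calculation; it saw no energy, no geometry and no bond order. The reactant is `N/N=C(\O)[CH2:4][C:2]#[N:8]` and the product is `N/N=C(\O)[CH2:4][N+:8]#[C-:2]`. In both, the methylene carbon C4 carries the same carbon substituent, which bears a hydroxyl group and a hydrazone nitrogen. In the reactant C4 is bonded to the cyano carbon C2. In the product it is bonded to N8, which now has a formal positive charge, while C2 is terminal and has a formal negative charge. Two bonds are involved: C4-C2 breaks and C4-N8 forms.

The forecaster pictured a shift of C4 across the cyano group through a triangular arrangement. It reasoned that C4 would bridge C2 and N8 about evenly, so that both distances should be stretched and close to one another. The forecaster thought that the cyano fragment would keep its triple bond during the shift. The barrier was expected to come from loosening the old bond while the new one would be only partly built. The forecaster argued that the lone pairs of the substituent could steady a positive charge developing on C4, and it reasoned that this help should be slight because the donor would stand one carbon away from C4. Its guess for the position of the transition state on the path was central.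

Geometry comes first. At the start, the optimised structure has C4-C2 measuring 1.46 Å at the reactant end of the path. The saddle point shows C4-C2 measuring 1.80 Å at the transition state. On this distance, the forecast of 1.85 Å for C4-C2 came out 0.05 Å too long, which counts as a hit. For the other side of the triangle the calculation finds C4-N8 measuring 1.83 Å. The forecast of 1.90 Å for C4-N8 came out 0.07 Å too long, which counts as a hit. At the far end the new bond settles, with C4-N8 measuring 1.42 Å at the product end of the path. The saddle point is characterised by a single imaginary frequency of 445i cm-1, and within that motion C4-N8 makes up 54% of the stretching of the two forming and breaking bonds in the imaginary mode.

How far have the two bonds come at this point? A convention is needed here: charges are IAO charges and bond orders are Wiberg bond orders in the IAO basis, at B3LYP-D3(BJ)/def2-SVP. The computed structure carries a bond order of 0.53 for C4-C2 at the transition state and a bond order of 0.47 for C4-N8. Expressed as progress, C4-C2 stands at 51% of its change in bond order, and C4-N8 stands at 46% of its change in bond order. Across both bonds, the two forming and breaking bonds have made 48% of their change in bond order on average, and the analysis assigns a synchronicity of 0.94 at the transition state. As to where the saddle point lies along the path, the blind forecast that the transition state would be central holds: this is a central transition state. In addition, the path runs in one stage.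

The charges on the three reacting atoms can be followed from the starting minimum. C4 begins with a charge of -0.29 e on C4 at the reactant end of the path and reaches a charge of -0.15 e on C4 at the transition state. C2 has a charge of 0.13 e on C2 at the reactant end of the path and then a charge of -0.06 e on C2 at the transition state. For N8 the corresponding values are a charge of -0.22 e on N8 at the reactant end of the path and a charge of -0.20 e on N8 at the transition state.

What remains is the energy, and its convention is stated once: energies are given in electronic energy at M06-2X/def2-TZVP//B3LYP-D3(BJ)/def2-SVP in the gas phase, unless something else is named, and a barrier is counted from the minimum at the reactant end of the path. The two minima are separated by a reaction energy of 21.2 kcal/mol in electronic energy between the minima at the two ends of the path at M06-2X/def2-TZVP//B3LYP-D3(BJ)/def2-SVP in the gas phase. The climb to the saddle point comes out as a barrier of 60.5 kcal/mol in electronic energy above the minimum at the reactant end of the path at M06-2X/def2-TZVP//B3LYP-D3(BJ)/def2-SVP in the gas phase. Against this value, the blind forecast of 38.0 kcal/mol for the barrier in electronic energy above the minimum at the reactant end of the path at M06-2X/def2-TZVP//B3LYP-D3(BJ)/def2-SVP in the gas phase came out 22.5 kcal/mol too low.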